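The reaction as drawn is `C[c:3]1o[c:8](N)[cH:5][c:1]1N>>C[C:3]12O[C:8]1(N)[CH:5]=[C:1]2N`: a methyl group sits on C3, an amino group on C8, a second amino group on C1, and C5 bears one hydrogen. Sorted by what happens to the bonds, this step stands with steps that start from one molecule, from a public data set, recomputed alike, in which likewise a carbon-carbon bond forms, an aromatic carbon-carbon bond becomes a double bond, two aromatic carbon-carbon bonds become single bonds and two aromatic carbon-oxygen bonds become single bonds. Membership goes by the changing bonds and by which of them share an atom, not by what else the molecule bears; the largest member has 10 non-hydrogen atoms. The reactant is a furan, a five-membered aromatic ring made up of C3, the ring oxygen, C8, C5 and C1. The oxygen stands between C3 and C8, while C1 and C5 form the far edge of the ring, C1 joined to C3 and C5 joined to C8. The new bond C8-C3 forms between the two carbons that flank the oxygen. C8-C5 drops to a single bond, C3-C1 drops to a single bond, and C1-C5 rises to a double bond. The product is bicyclic: C8-C3 is shared by a three-membered ring closed through the oxygen and a four-membered carbon ring that holds the C1-C5 double bond. C3 now bears its methyl group beside ring bonds to the oxygen, C8 and C1, and C8 bears its amino group beside ring bonds to the oxygen, C3 and C5. Both barriers are electronic energies in the gas phase, counted from the minimum at the reactant end of the path, on geometries from B3LYP-D3(BJ)/def2-SVP. From B3LYP-D3(BJ)/def2-SVP to ωB97M-V/def2-TZVP this step's barrier goes from 77.0 kcal/mol to 75.6 kcal/mol: by -1.4 kcal/mol. Among the 61 steps of its class computed alike the median move is -2.3 kcal/mol; between -3.2 kcal/mol and -1.2 kcal/mol lie eight of ten: this step lies inside that span. For a next step of this class computed alike, add the class's median to its barrier at B3LYP-D3(BJ)/def2-SVP and allow 1.1 kcal/mol either way for the barrier at ωB97M-V/def2-TZVP: the sum lay that near in eight of ten or more of the steps counted. This step's own barriers, 77.0 kcal/mol at B3LYP-D3(BJ)/def2-SVP and 75.6 kcal/mol at ωB97M-V/def2-TZVP, differ by 1.4 kcal/mol; the sum with the median, 74.7 kcal/mol, is 0.9 kcal/mol off, within the allowance. The 61 steps counted include this step.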